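`C/[N+:2]([CH2-:5])=[CH:3]/C#N.O=[N+]([O-])[CH:7]=[CH2:9]`

Start from the drawings. The dipole is the same in both reactions: `C/[N+:2]([CH2-:5])=[CH:3]/C#N`, with a methyl group on N2, a cyano group on C3 and a bare methylene end at C5. The alkene partner has C7 and C9 joined by a double bond, and C9 is an unsubstituted methylene end in both. The one change sits on C7, an atom that itself takes a new bond. In the nitro member the partner is `C=C[N+](=O)[O-]`, in the methyl member it is `C=CC`. Whole reaction for the nitro case: `C/[N+:2]([CH2-:5])=[CH:3]/C#N.O=[N+]([O-])[CH:7]=[CH2:9]>>C[N:2]1[CH2:5][C@@H:7]([N+](=O)[O-])[CH2:9][C@@H:3]1C#N`. Two bonds form, C3-C9 and C5-C7, and a five-membered ring results. Both saddle points are endo.

What would one say from the structures alone? The forecaster reasoned that the dipole is nucleophilic at its methylene end and that the alkene's empty orbital would decide the matter. It reasoned that a methyl group would leave that orbital up and the alkene unactivated. It thought that a nitro group would pull the orbital down and take up negative charge building on the carbon that carries it. The forecaster expected the nitro member to have the lower barrier, and it guessed a value for the gap between the two barriers.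

Convention for these notes: energies are given in electronic energy at ωB97M-V/def2-TZVP//B3LYP-D3(BJ)/def2-SVP in the gas phase, unless something else is named, and a barrier is counted from the separated molecules. On the order of the two, the blind forecast that the nitro member would have the lower barrier holds: the barrier in electronic energy above the separated molecules at ωB97M-V/def2-TZVP//B3LYP-D3(BJ)/def2-SVP in the gas phase for the nitro member, -6.6 kcal/mol, is lower than that for the methyl member, 4.7 kcal/mol. As for the size of the gap, the blind forecast of 8.0 kcal/mol for the gap by which the nitro member would lie below the other, both barriers taken in electronic energy above the separated molecules at ωB97M-V/def2-TZVP//B3LYP-D3(BJ)/def2-SVP in the gas phase, came out 3.3 kcal/mol too small. In the calculation, the barrier in electronic energy above the separated molecules at ωB97M-V/def2-TZVP//B3LYP-D3(BJ)/def2-SVP in the gas phase of the nitro member lies 11.3 kcal/mol below that of the methyl member.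

Now the transition states, bond by bond. A note on terms: by bond order is meant the Wiberg bond order in the IAO basis, at B3LYP-D3(BJ)/def2-SVP. The varied group is on C7. The bond to ask about at once is C5-C7, and here the share of its change in bond order that C5-C7 has made at the transition state of the methyl member, 31%, is larger than that at the transition state of the nitro member, 16%. Next the bond at the other end of the alkene, where the share of its change in bond order that C3-C9 has made at the transition state of the methyl member, 25%, and that at the transition state of the nitro member, 26%, are about the same. Averaged over the pair of bonds, the mean share of their change in bond order that the two forming bonds have made at the transition state of the nitro member, 21%, is smaller than that at the transition state of the methyl member, 28%. On position along the path, the transition state is early in both members. For how evenly the bonds change, the synchronicity at the transition state of the methyl member, 0.89, is larger than that at the transition state of the nitro member, 0.76. Where the step ends: the reaction energy in electronic energy between the separate, relaxed molecules of the two sides at ωB97M-V/def2-TZVP//B3LYP-D3(BJ)/def2-SVP in the gas phase for the nitro member, -66.2 kcal/mol, is lower than that for the methyl member, -62.8 kcal/mol. With the geometry's own energies, the barrier in electronic energy above the separated molecules at B3LYP-D3(BJ)/def2-SVP in the gas phase for the nitro member, -10.3 kcal/mol, is lower than that for the methyl member, 1.6 kcal/mol.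

How does the progress of C5-C7 go with the barrier in this pair?

In this pair the lower barrier in electronic energy above the separated molecules at ωB97M-V/def2-TZVP//B3LYP-D3(BJ)/def2-SVP in the gas phase goes with the smaller share of its change in bond order that C5-C7 has made at the transition state.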